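`C[CH2:1][OH:5].CC(C)(C)/[CH:9]=[N:2]/C`

We begin with what sits on the reacting atoms. In one molecule, C1 carries a methyl group, O5 and two hydrogens, and one of those hydrogens is H1; O5 in turn carries H5. In the other molecule, C9 carries a tert-butyl group and one hydrogen and is doubly bonded to N2, and N2 carries a methyl group. Let us write the step out on the board: `C[CH2:1][OH:5].CC(C)(C)/[CH:9]=[N:2]/C>>C[CH:1]=[O:5].CC(C)(C)[CH2:9][NH:2]C`. As drawn, from left to right, this step is an uncatalysed transfer of two hydrogens from an alcohol to an imine.

Reading across the arrow, we see H1 leave C1 and arrive on C9, while H5 leaves O5 and arrives on N2. H1-C9 forms and H5-N2 forms; H1-C1 breaks and O5-H5 breaks. C1-O5 rises to a double bond, and C9-N2 drops to a single bond.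

We work with one set of geometries: the saddle point and the minima on both sides are optimised at B3LYP-D3(BJ)/def2-SVP, and every other level here is a single point on those geometries. Three questions stand open. How high is the barrier at the level of the geometries? What does going to another level do to that barrier? What reaction energy does each level give?

Before we write any energy down, energies are given in electronic energy at B3LYP-D3(BJ)/def2-SVP in the gas phase and a barrier is counted from the separated molecules, unless something else is named.

We take the shifts now, beginning with the level that differs from the geometries' own in its basis set alone. Here, in electronic energy in the gas phase, the change from B3LYP-D3(BJ)/def2-SVP to B3LYP-D3(BJ)/6-31G(d)//B3LYP-D3(BJ)/def2-SVP raises the barrier, counted from the separated molecules, by 1.9 kcal/mol. Next we turn to the level that differs in both functional and basis set. For this one, in electronic energy in the gas phase, the change from B3LYP-D3(BJ)/def2-SVP to ωB97X-D/6-311+G(d,p)//B3LYP-D3(BJ)/def2-SVP raises the barrier, counted from the separated molecules, by 7.6 kcal/mol.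

With the shifts on the board, we can write the barriers themselves, in the same order of levels. In the calculation, with the saddle point and the minima on both sides kept as optimised at B3LYP-D3(BJ)/def2-SVP, the barrier in electronic energy above the separated molecules in the gas phase comes to 18.6 kcal/mol at B3LYP-D3(BJ)/def2-SVP, 20.5 kcal/mol at B3LYP-D3(BJ)/6-31G(d) and 26.2 kcal/mol at ωB97X-D/6-311+G(d,p).

Now we turn to the two ends of the step, taking the levels in that order again. The step comes out with a reaction energy of -5.6 kcal/mol at B3LYP-D3(BJ)/def2-SVP in the gas phase, in electronic energy, between the separate, relaxed molecules of the two sides. Next on the board we have a reaction energy of -5.7 kcal/mol at B3LYP-D3(BJ)/6-31G(d)//B3LYP-D3(BJ)/def2-SVP in the gas phase, in electronic energy, between the separate, relaxed molecules of the two sides. We close the column with a reaction energy of -5.2 kcal/mol at ωB97X-D/6-311+G(d,p)//B3LYP-D3(BJ)/def2-SVP in the gas phase, in electronic energy, between the separate, relaxed molecules of the two sides.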